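How does this diazo ester close into a ring, and how high is the climb?

Let us take it slowly, from the drawing, `COC(=O)[C:3](/[CH:7]=[CH:9]/c1cccc([N+](=O)[O-])c1)=[N+:5]=[N-:2]>>COC(=O)[C:3]1=[CH:7][C@@H:9](c2cccc([N+](=O)[O-])c2)[N:2]=[N:5]1`: C9-N2 forms, C7-C3 rises to a double bond, and C9-C7 and C3-N5 each drop to a single bond. Both sides hold the same atoms. The step drawn here, read from left to right, is a 1,5-electrocyclisation of a vinyldiazo compound to a 3H-pyrazole.

Now read the left side atom by atom. C3 carries the ester group and is joined to C7. C7 and C9 share the carbon-carbon double bond, and C9 carries a hydrogen and the nitrophenyl group. The chain continues from C3 to N5, which bears a formal plus charge, and ends at N2, which bears a formal minus charge. So the two ends of this five-atom chain are C9 and N2, and a bond between them closes a ring.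

Now the right side. The product holds a five-membered ring. Going round it from C3, we meet C7, C9, N2 and N5, and then C3 again. Both nitrogens are neutral as drawn, and C9 holds its hydrogen, the nitrophenyl group, C7 and N2. The ester group stays on C3 on both sides.

A word on how to read the numbers: the level is B3LYP-D3(BJ)/def2-SVP in the gas phase and the energies are given in electronic energy, unless something else is named; a barrier is counted from the minimum at the reactant end of the path. Also, the bond orders are of Wiberg's kind, in the IAO basis and the charges are IAO charges.

Where does the transition state lie? The transition state comes at 44% of the stretch of the path in which the bonds change. The atoms to watch there are C9 and N2. 44% into the stretch of the path in which the bonds change, the electronic energy at B3LYP-D3(BJ)/def2-SVP in the gas phase stands at 28.2 kcal/mol above the minimum at the reactant end of the path; C9-N2 is 2.17 Å long (bond order 0.43).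

How high is the barrier? The climb comes out as a 28.2 kcal/mol barrier in electronic energy above the minimum at the reactant end of the path at B3LYP-D3(BJ)/def2-SVP in the gas phase. Beside it stands a 28.2 kcal/mol barrier in electronic energy above the minimum at the reactant end of the path at ωB97M-V/def2-TZVP//B3LYP-D3(BJ)/def2-SVP in the gas phase.

How far has the bond change come at that saddle point? Judged by how far the bond change has come at the transition state, 40% (under 40% early, over 60% late), the transition state is central; the per cent of the stretch says where it lies on the way, which is another measure. The path has a single stage.

What does C9-N2 look like further along the stretch? 97% into the stretch of the path in which the bonds change, the electronic energy at B3LYP-D3(BJ)/def2-SVP in the gas phase stands at 15.5 kcal/mol above the minimum at the reactant end of the path; C9-N2 is 1.58 Å long (bond order 0.92). The point at 97% of that stretch is not the path's end: its energy stands 7.1 kcal/mol above the minimum at the product end of the path. The calculation gives an 8.4 kcal/mol reaction energy in electronic energy between the minima at the two ends of the path at B3LYP-D3(BJ)/def2-SVP in the gas phase. B3LYP-D3(BJ)/def2-SVP puts this step's reaction energy too high: on the same geometries ωB97M-V/def2-TZVP gives -1.6 kcal/mol.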